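Start with what hangs on the reacting atoms. The nitrile sulfide `O=C(C(F)(F)F)[C:3]#[N+:6][S-:7]` is a chain of three atoms, C3, N6 and S7, and a trifluoroacetyl group sits on C3, so the atom next to C3 is a carbonyl carbon that carries the trifluoromethyl group. C3 is joined to N6 by a triple bond as drawn, N6 has the formal positive charge, and S7, at the end of the chain, has the formal negative charge and no other substituent. The partner `CC[C:5](C1CC1)=[O:1]` is a ketone: C5 is the carbonyl carbon, with an ethyl group and a cyclopropyl ring on it, and O1 is the carbonyl oxygen. Drawn product: `CC[C@:5]1(C2CC2)[S:7][N:6]=[C:3](C(=O)C(F)(F)F)[O:1]1`. The step drawn here, read from left to right, is a 1,3-dipolar cycloaddition of a nitrile sulfide to a carbonyl group.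

Two bonds form, and they join the ends of the chain to the two atoms of the carbonyl group: C3-O1 links the carbon end to the ketone oxygen, and S7-C5 links the sulfur end to the ketone carbon. O1-C5 drops to a single bond. C3-N6, a triple bond in the reactant, is drawn as a double bond in the product. The nitrogen-sulfur link is a single bond on both sides, and the trifluoroacetyl group, the ethyl group and the cyclopropyl ring appear unchanged. What is new is a five-membered ring holding oxygen, sulfur and nitrogen, with the formal charges gone. C5 now bears O1, S7, the ethyl group and the cyclopropyl ring, and it is a stereocentre, drawn in a single configuration. C3 now bears O1 beside the trifluoroacetyl group.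

On geometries from B3LYP-D3(BJ)/def2-SVP throughout: electronic energies in the gas phase, with barriers from the separated molecules. Between B3LYP-D3(BJ)/def2-SVP and ωB97M-V/def2-TZVP this step's barrier moves by +3.9 kcal/mol: from 2.6 kcal/mol to 6.5 kcal/mol. Of its class 35 steps are computed alike: for them that move has a median of +2.9 kcal/mol, and eight of ten lie between +2.0 kcal/mol and +3.9 kcal/mol: this step lies at the upper edge of that span. The barrier at B3LYP-D3(BJ)/def2-SVP with the class's median added came within 1.0 kcal/mol of the barrier at ωB97M-V/def2-TZVP in eight of ten or more of these steps: allow for as much on a next step of the class. For this step the sum is 5.5 kcal/mol and the barrier at ωB97M-V/def2-TZVP 6.5 kcal/mol: 1.0 kcal/mol apart, within the allowance; without the median added the miss is 3.9 kcal/mol; this step is itself among the 35 steps counted.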